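`[H]/[N:2]=[CH:6]\[C-:8]=[O+:5]\[H]`

One bond has to be made in this step and none has to be broken outright: N2-C8 forms. The reactant `[H]/[N:2]=[CH:6]\[C-:8]=[O+:5]\[H]` is an open chain in which N2 is doubly bonded to C6, C6 is singly bonded to C8, and C8 is doubly bonded to O5. As drawn, C8 carries a negative formal charge and O5, which also holds a hydrogen atom, a positive one. N2 and C8 are both attached to C6, so joining them closes a ring of three atoms, N2, C6 and C8. The product `[C:8]1([OH:5])=[CH:6][NH:2]1` shows what goes along with that closure. C8-O5 drops to a single bond, and O5 becomes a plain hydroxyl group on the ring. C8-C6 rises to a double bond. N2-C6 drops to a single bond, and N2 keeps its hydrogen atom as a ring member. The formal charges of the chain are gone in the ring.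

The drawings leave several things open. How high is the climb? Where on the path does the transition state lie? How close have N2 and C8 come at a given energy, and how much of a bond is there between them?

Two conventions are needed to follow the path. For the bonding, bond orders are Wiberg bond orders in the IAO basis and charges are IAO charges. For the energies, barriers are counted from the minimum at the reactant end of the path; unless something else is named they are given in electronic energy, in the gas phase, at B3LYP-D3(BJ)/def2-SVP.

The quantity to watch is the distance across the open side of the triangle, from N2 to C8, with C6 as the shared corner. On the way up from the reactant end, the calculation finds that at 26% of the stretch of the path in which the bonds change the electronic energy at B3LYP-D3(BJ)/def2-SVP in the gas phase is 20.1 kcal/mol above the minimum at the reactant end of the path, with N2-C8 at 2.22 Å (bond order 0.47).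

The next thing to look at is the same pair of atoms near the top of the profile, where the question is what remains of the gap between them. There the calculation finds that at 50% of that stretch the energy is 34.1 kcal/mol, with N2-C8 at 1.98 Å (bond order 0.70). As for the saddle point itself, the transition state lies at 47% of the stretch of the path in which the bonds change. Measured on the bonds, judged by how far the bond changes have come, the transition state is late. For the new bond alone, N2-C8 reaches half of its change at 34% of the stretch of the path in which the bonds change. On the form of the profile, the path runs in one stage.

What remains is the height of the top. For the ring closure the calculation gives a barrier of 34.5 kcal/mol in electronic energy above the minimum at the reactant end of the path at B3LYP-D3(BJ)/def2-SVP in the gas phase. With the energy taken again on the same geometries, the calculation gives a barrier of 39.0 kcal/mol in electronic energy above the minimum at the reactant end of the path at ωB97M-V/def2-TZVP//B3LYP-D3(BJ)/def2-SVP in the gas phase.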